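The groups at the reacting atoms can be read off the drawing: `C1CC([C:1]#[N+:9][S-:2])C1.CS[CH:6]=[CH2:5]>>CS[C@@H:6]1[S:2][N:9]=[C:1](C2CCC2)[CH2:5]1`. As drawn, from left to right, this step is a 1,3-dipolar cycloaddition of a nitrile sulfide to an alkene.

On the left stand two molecules. In `C1CC([C:1]#[N+:9][S-:2])C1` a cyclobutyl ring hangs on C1 through one ring carbon, C1 is triple-bonded to N9, and N9 is bonded to the terminal sulfur S2; N9 carries a formal plus charge and S2 a formal minus charge. The partner, `CS[CH:6]=[CH2:5]`, is methyl vinyl sulfide: C6 bears one hydrogen and a sulfur with a methyl group on it, C5 is a bare methylene end, and a double bond joins the two carbons. On the right stands one molecule, `CS[C@@H:6]1[S:2][N:9]=[C:1](C2CCC2)[CH2:5]1`, with a five-membered ring of three carbons, one nitrogen and one sulfur. C1-C5 is a new bond, and S2-C6 is a new bond. C5-C6 drops to a single bond. C1-N9, drawn triple on the left, is drawn double on the right, and the formal charges are gone. C6 now has four different neighbours, namely S2, C5, a hydrogen and the sulfur of the methylthio group, and it is drawn as one mirror form.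

The comparison is of electronic energies in the gas phase; by reaction energy is meant the difference between the separate, relaxed molecules of the two sides; the geometries come from B3LYP-D3(BJ)/def2-SVP and stay the same at both levels. At B3LYP-D3(BJ)/def2-SVP this step's reaction energy is -45.9 kcal/mol; at ωB97M-V/def2-TZVP it is -51.7 kcal/mol: the reaction energy shifts by -5.8 kcal/mol. In this class, with 792 steps counted, the shift has a median of -7.6 kcal/mol, eight of ten from -9.4 kcal/mol to -6.3 kcal/mol; this step, one of those counted, lies over that span. On a further step of the class, the reaction energy at ωB97M-V/def2-TZVP is estimated as the one at B3LYP-D3(BJ)/def2-SVP less 7.6 kcal/mol, usually to within 1.8 kcal/mol (how far that span reaches from its median); such a margin covers the move from one level to the other and says nothing of the error left at the second. For this step the rule yields -45.9 kcal/mol less 7.6 kcal/mol, that is -53.5 kcal/mol; at ωB97M-V/def2-TZVP the calculation gives -51.7 kcal/mol; the difference, 1.8 kcal/mol, is inside the margin; a step beyond the span's end nearer the median can still lie inside the margin, which is the span's longer side.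

How often such an estimate holds was counted on some computed cases of the class; for further cases it may hold less often.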